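`CC(=O)[C:1]#[N+:3][O-:2].CC[C:4]#[CH:7]`

Two bonds have to be made in this step, and none is broken outright. C1-C7 forms between the carbon end of `CC(=O)[C:1]#[N+:3][O-:2]` and the terminal carbon of `[CH:7]#[C:4]CC`. O2-C4 forms between the oxygen end and the alkyne carbon that carries the ethyl group. The product `CC[c:4]1[cH:7][c:1](C(C)=O)[n:3][o:2]1` is a five-membered heterocycle with the acetyl group on C1 and the ethyl group on C4. At the saddle point the reacting atoms C1, N3, O2, C4 and C7 form a ring of five atoms.

How high does this saddle point lie? The question has several parts. From which starting point is the height counted? And what do other levels of theory give on the very same geometries?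

A convention comes before any figure: unless something else is named, an energy here is an electronic energy at ωB97M-V/def2-TZVP on geometries from B3LYP-D3(BJ)/def2-SVP in the gas phase, and a barrier is counted from the separated molecules. Under that convention the cycloaddition has a 9.8 kcal/mol barrier in electronic energy above the separated molecules at ωB97M-V/def2-TZVP//B3LYP-D3(BJ)/def2-SVP in the gas phase.

Is there a second starting point for the count? The same saddle point also carries a 14.0 kcal/mol barrier in electronic energy above the complex of the two partners at ωB97M-V/def2-TZVP//B3LYP-D3(BJ)/def2-SVP in the gas phase. How far apart do the two zeros lie at the level of the geometries? In the calculation, counted from the complex of the two partners the barrier in electronic energy at B3LYP-D3(BJ)/def2-SVP in the gas phase is 6.7 kcal/mol higher than counted from the separated molecules. The depth of the complex is no sharp number here: in a double-zeta basis close partners borrow each other's basis functions, and that lowers both the complex and the transition state by a few kcal/mol against the separated molecules.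

The level of theory is the remaining variable, with all structures kept as they were optimised. Set side by side, the barrier in electronic energy above the separated molecules in the gas phase, always with the saddle point and the minima on both sides as optimised at B3LYP-D3(BJ)/def2-SVP, comes to 4.9 kcal/mol at B3LYP-D3(BJ)/def2-SVP, 8.1 kcal/mol at B3LYP/6-31G(d), 3.1 kcal/mol at B3LYP-D3(BJ)/6-31G(d), 5.3 kcal/mol at PBE0-D3(BJ)/def2-SVP and 9.8 kcal/mol at ωB97M-V/def2-TZVP. Each entry can then be referred to the geometry's own level. For the first of these, going from B3LYP-D3(BJ)/def2-SVP to B3LYP/6-31G(d)//B3LYP-D3(BJ)/def2-SVP, in electronic energy in the gas phase, raises the barrier, counted from the separated molecules, by 3.2 kcal/mol. For the next entry, going from B3LYP-D3(BJ)/def2-SVP to B3LYP-D3(BJ)/6-31G(d)//B3LYP-D3(BJ)/def2-SVP, in electronic energy in the gas phase, lowers the barrier, counted from the separated molecules, by 1.8 kcal/mol. As for the third, going from B3LYP-D3(BJ)/def2-SVP to PBE0-D3(BJ)/def2-SVP//B3LYP-D3(BJ)/def2-SVP, in electronic energy in the gas phase, moves the barrier, counted from the separated molecules, by 0.4 kcal/mol, which counts as about the same.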